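Before any barrier is quoted, what do the drawn structures say? The reaction is `C[CH:9]=[N+:1]=[N-:3].C[C:7](C)=[CH:6]C=O>>C[C@H:9]1[N:1]=[N:3][C@H:6](C=O)[C:7]1(C)C`. In `C[CH:9]=[N+:1]=[N-:3]` the carbon C9 carries a methyl group and a hydrogen and is joined to N1, which bears the formal positive charge; the terminal N3 bears the negative one. In `C[C:7](C)=[CH:6]C=O` the carbon C7 carries two methyl groups, and its neighbour C6 carries a hydrogen and the aldehyde group. Two bonds form: C9-C7 is a new bond, and N3-C6 is a new bond. C9-N1 drops to a single bond, and C7-C6 drops to a single bond. The reacting atoms C9, N1, N3, C6 and C7 make up the ring of five atoms at the transition state, where the aldehyde's carbonyl group is s-cis to the reacting C7-C6 double bond. The product `C[C@H:9]1[N:1]=[N:3][C@H:6](C=O)[C:7]1(C)C` keeps the aldehyde group on C6 and both methyl groups on C7.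

How high is the saddle point? That question has no meaning until its terms are fixed, and here barriers are counted from the separated molecules; unless something else is named they are given in electronic energy, in the gas phase, at ωB97M-V/def2-TZVP//B3LYP-D3(BJ)/def2-SVP. On these terms the calculation finds an 11.4 kcal/mol barrier in electronic energy above the separated molecules at ωB97M-V/def2-TZVP//B3LYP-D3(BJ)/def2-SVP in the gas phase.

From where else can the count start? The two partners form a complex on the way, and from that zero the same saddle point stands as a 16.0 kcal/mol barrier in electronic energy above the complex of the two partners at ωB97M-V/def2-TZVP//B3LYP-D3(BJ)/def2-SVP in the gas phase. How far apart do the two zeros lie at the level of the geometry itself? There, counted from the complex of the two partners the barrier in electronic energy at B3LYP-D3(BJ)/def2-SVP in the gas phase is 5.8 kcal/mol higher than counted from the separated molecules. The depth of the complex is no sharp number here: in a double-zeta basis close partners borrow each other's basis functions, and that lowers both the complex and the transition state by a few kcal/mol against the separated molecules.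

What does the level of theory do to the number while the geometries stay as they are? Side by side, on the geometries optimised at B3LYP-D3(BJ)/def2-SVP, the saddle point's and those of the minima on both sides, the barrier in electronic energy above the separated molecules in the gas phase comes to 8.6 kcal/mol at B3LYP-D3(BJ)/def2-SVP, 16.8 kcal/mol at B3LYP/6-31G(d), 7.5 kcal/mol at B3LYP-D3(BJ)/6-31G(d), 9.5 kcal/mol at M06-2X/6-31G(d) and 11.4 kcal/mol at ωB97M-V/def2-TZVP. Read as shifts, set against B3LYP-D3(BJ)/def2-SVP, B3LYP/6-31G(d)//B3LYP-D3(BJ)/def2-SVP raises the barrier, counted from the separated molecules, by 8.2 kcal/mol, both in electronic energy in the gas phase. With the correction term kept, set against B3LYP-D3(BJ)/def2-SVP, B3LYP-D3(BJ)/6-31G(d)//B3LYP-D3(BJ)/def2-SVP lowers the barrier, counted from the separated molecules, by 1.2 kcal/mol, both in electronic energy in the gas phase. For the third functional, set against B3LYP-D3(BJ)/def2-SVP, M06-2X/6-31G(d)//B3LYP-D3(BJ)/def2-SVP moves the barrier, counted from the separated molecules, by 0.9 kcal/mol, which counts as about the same, both in electronic energy in the gas phase.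

What remains is the medium. For the one solvent, going from the gas phase to the SMD (solvation model based on density) continuum model of acetonitrile at B3LYP-D3(BJ)/def2-SVP, in electronic energy, moves the barrier, counted from the separated molecules, by 0.2 kcal/mol, which counts as about the same. For the other, going from the gas phase to the SMD (solvation model based on density) continuum model of toluene at B3LYP-D3(BJ)/def2-SVP, in electronic energy, moves the barrier, counted from the separated molecules, by 0.4 kcal/mol, which counts as about the same.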